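The reaction as drawn is `C1C[N+:9]([O-:8])=[CH:5]C1.C[C:6]#[C:2]c1ccco1>>C[C:6]1=[C:2](c2ccco2)[O:8][N:9]2CCC[C@H:5]21`. In the five-membered ring of the first reactant, C5 carries one hydrogen and a methylene group of the ring. It is doubly bonded to N9, which bears O8 and a formal positive charge, while O8 bears the formal negative charge. On the triple bond of the second reactant, C6 carries a methyl group and C2 carries the furan ring. Across the arrow, C5-C6 forms and O8-C2 forms, so two bonds close. C5-N9 drops to a single bond, and the product is drawn with a double bond at C6-C2. As drawn, from left to right, this step is a 1,3-dipolar cycloaddition of a nitrone to an alkyne.

The forecaster reasoned that bending the linear triple bond toward the transition state would cost distortion energy. It judged the furan and methyl groups to be only weakly activating. The forecaster argued that bond formation in one concerted step would keep the barrier from being large. The forecaster also reasoned that two new single bonds would replace one pi bond of the alkyne and the pi interaction between carbon and nitrogen. It expected conjugation of the remaining double bond with the furan to stabilise the product further.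

Energies are given in electronic energy at ωB97M-V/def2-TZVP//B3LYP-D3(BJ)/def2-SVP in the gas phase and a barrier is counted from the separated molecules, unless something else is named. The calculation finds a barrier of 15.7 kcal/mol in electronic energy above the separated molecules at ωB97M-V/def2-TZVP//B3LYP-D3(BJ)/def2-SVP in the gas phase for the climb to the saddle point, whose reacting atoms form a ring of five. The blind forecast of 16.0 kcal/mol for the barrier in electronic energy above the separated molecules at ωB97M-V/def2-TZVP//B3LYP-D3(BJ)/def2-SVP in the gas phase lies 0.3 kcal/mol over the calculated value and counts as a hit.

From where should that climb be counted? The two partners also meet in a complex at the reactant end of the path, and this minimum is a starting point of its own. For this zero the saddle point stands at a barrier of 23.3 kcal/mol in electronic energy above the complex of the two partners at ωB97M-V/def2-TZVP//B3LYP-D3(BJ)/def2-SVP in the gas phase. The two zeros can also be compared at the level of the optimised geometries. Counted from the complex of the two partners the barrier in electronic energy at B3LYP-D3(BJ)/def2-SVP in the gas phase is 10.1 kcal/mol higher than counted from the separated molecules. One caution: in a basis of this size each partner borrows the other's basis functions once the two are close, which lowers the complex and the transition state by a few kcal/mol against the separated molecules (basis-set superposition).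

A second question concerns the method applied to fixed structures. One set of structures, the saddle point and the minima on both sides as optimised at B3LYP-D3(BJ)/def2-SVP, gives a barrier in electronic energy above the separated molecules in the gas phase of 10.6 kcal/mol at B3LYP-D3(BJ)/def2-SVP, 10.4 kcal/mol at B3LYP-D3(BJ)/6-31G(d), 13.3 kcal/mol at M06-2X/6-31G(d), 17.9 kcal/mol at ωB97X-D/def2-TZVP and 15.7 kcal/mol at ωB97M-V/def2-TZVP. For the first pair, from B3LYP-D3(BJ)/def2-SVP to B3LYP-D3(BJ)/6-31G(d)//B3LYP-D3(BJ)/def2-SVP the barrier, counted from the separated molecules, moves by 0.2 kcal/mol: the two values count as about the same; both barriers are in electronic energy in the gas phase. The next comparison is of another kind: from B3LYP-D3(BJ)/def2-SVP to M06-2X/6-31G(d)//B3LYP-D3(BJ)/def2-SVP the barrier, counted from the separated molecules, rises by 2.7 kcal/mol; both barriers are in electronic energy in the gas phase. From B3LYP-D3(BJ)/def2-SVP to ωB97X-D/def2-TZVP//B3LYP-D3(BJ)/def2-SVP the barrier, counted from the separated molecules, rises by 7.3 kcal/mol; both barriers are in electronic energy in the gas phase.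

Solvent enters last, with two continuum models for each of two solvents. For one solvent, going from the gas phase to a conductor-like polarizable continuum model of acetonitrile at B3LYP-D3(BJ)/def2-SVP, in electronic energy, raises the barrier, counted from the separated molecules, by 2.2 kcal/mol, and going from the gas phase to the SMD (solvation model based on density) continuum model of acetonitrile at B3LYP-D3(BJ)/def2-SVP, in electronic energy, raises the barrier, counted from the separated molecules, by 2.6 kcal/mol. For the other, going from the gas phase to a conductor-like polarizable continuum model of toluene at B3LYP-D3(BJ)/def2-SVP, in electronic energy, raises the barrier, counted from the separated molecules, by 1.3 kcal/mol, and going from the gas phase to the SMD (solvation model based on density) continuum model of toluene at B3LYP-D3(BJ)/def2-SVP, in electronic energy, raises the barrier, counted from the separated molecules, by 2.5 kcal/mol.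

The step leads on to the product. The path ends with a -39.4 kcal/mol reaction energy in electronic energy between the minima at the two ends of the path at ωB97M-V/def2-TZVP//B3LYP-D3(BJ)/def2-SVP in the gas phase. The same structures give a -34.8 kcal/mol reaction energy in electronic energy between the minima at the two ends of the path at B3LYP-D3(BJ)/def2-SVP in the gas phase. The two sides show a -48.8 kcal/mol reaction energy in electronic energy between the separate, relaxed molecules of the two sides at ωB97M-V/def2-TZVP//B3LYP-D3(BJ)/def2-SVP in the gas phase. The blind forecast of -36.0 kcal/mol for the reaction energy in electronic energy between the separate, relaxed molecules of the two sides at ωB97M-V/def2-TZVP//B3LYP-D3(BJ)/def2-SVP in the gas phase lies 12.8 kcal/mol over the calculated value.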